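`FC(F)(F)[C:5]#[N+:3][S-:4].C[C:2](C)=[CH:7]CC#N>>C[C:2]1(C)[C:5](C(F)(F)F)=[N:3][S:4][C@H:7]1CC#N`

`[CH:5]#[N+:3][S-:4].C[C:2](C)=[CH:7]CC#N>>C[C:2]1(C)[CH:5]=[N:3][S:4][C@@H:7]1CC#N`

Each of the two reactions drawn here, read from left to right, is a 1,3-dipolar cycloaddition of a nitrile sulfide to an alkene.

The single change between the two structures lies on C5 of the nitrile sulfide: the trifluoromethyl member carries a trifluoromethyl group there, and the hydrogen member carries a hydrogen atom. C5 is itself a reacting atom: the varied group sits directly on an atom that takes on a new bond. In both members the nitrile sulfide is a chain of three atoms, C5, N3 and S4, with C5 triple-bonded to N3, a formal positive charge on N3 and a formal negative charge on S4. The alkene is the same molecule in both members: C2 bears two methyl groups, and C7, joined to C2 by the double bond, bears one hydrogen atom and a cyanomethyl group. In both reactions two bonds form, C5-C2 and S4-C7, and no bond is drawn as breaking outright. C5-N3 drops to a double bond, and C2-C7 drops to a single bond. Each product is a neutral five-membered ring holding one sulfur and one nitrogen atom. The ring runs from C2 through C5, N3, S4 and C7 back to C2. The two methyl groups remain on C2, the cyanomethyl group on C7, and the varied group on C5.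

The zero of both barriers is the separated molecules; the kind of energy and the medium stay the same throughout: electronic energy, in the gas phase; the geometries come from B3LYP-D3(BJ)/def2-SVP for both levels; no lower barrier is named where the two lie within 1.0 kcal/mol.

The barriers at B3LYP/def2-SVP are 12.9 kcal/mol for the trifluoromethyl member and 14.8 kcal/mol for the hydrogen member; the gap is 1.9 kcal/mol, and the lower barrier is the trifluoromethyl member's.

At B3LYP-D3(BJ)/def2-SVP, the trifluoromethyl member has a barrier of 2.2 kcal/mol and the hydrogen member one of 5.8 kcal/mol: the trifluoromethyl member has the lower one, by 3.6 kcal/mol.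

From B3LYP/def2-SVP to B3LYP-D3(BJ)/def2-SVP the trifluoromethyl member's barrier moves by -10.7 kcal/mol and the hydrogen member's by -9.0 kcal/mol; the gap, the hydrogen member's barrier less the trifluoromethyl member's, goes from +1.9 kcal/mol to +3.6 kcal/mol: a move of 1.7 kcal/mol.

Among 522 counted pairs that 364 reactions of the class form, by size, the median move is 9.3 kcal/mol for a barrier and 0.6 kcal/mol for a gap, and eight gaps of ten move by 1.8 kcal/mol or less; among the 317 pairs with a called gap at B3LYP/def2-SVP the order is the same at B3LYP-D3(BJ)/def2-SVP for 227, the other way round for 8 and too close to call for 82; this pair is among those counted.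

As for a further pair of this class, the gap at B3LYP/def2-SVP stands for the gap at B3LYP-D3(BJ)/def2-SVP, give or take 1.8 kcal/mol in eight cases of ten; a single barrier is another matter: its median move, 9.3 kcal/mol, is at least twice the gap's, 0.6 kcal/mol; none of these numbers says how accurate either level is.

The gap of this pair moves by 1.7 kcal/mol, which lies within the 1.8 kcal/mol of eight in ten; and the order stands: the lower barrier is the trifluoromethyl member's at B3LYP/def2-SVP and at B3LYP-D3(BJ)/def2-SVP.

How often such an estimate holds was counted on some computed cases of the class; for further cases it may hold less often.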